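Which bonds change in this step? Here it is: `[RhH2+:5]<-1<-2(<-[OH]C)(<-[P:6](C)(c3ccccc3[P:4]2(C)C)C)<-[CH:1](=[CH2:2]1)[C@@H]([C@H]1C[C@H](C[C@H](C1=O)OC)O)c1ccccc1>>[RhH+:5]<-1([C@@H:1]([C@H](c2ccccc2)[C@@H]2C(=O)[C@@H](C[C@H](O)C2)OC)[CH3:2])(<-[P:4](c2c(cccc2)[P:6]1(C)C)(C)C)<-[OH]C` C2-H5 forms, and Rh5-H5 and Rh5-C2 pass into an agostic contact. At the start Rh5 bears bis(dimethylphosphino)benzene and methanol. The source of energies and structures is OrbMol v2, which is a neural network potential. On the alkene, C1 carries a side chain with a phenyl group and a cyclohexanone ring bearing methoxy and hydroxy groups. What happens here is a hydride shift from a cationic rhodium dihydride to the end carbon of a bound alkene. An arrow marks a ligand atom that lends electrons to the metal, and arrows from neighbouring carbons stand together for one side-on hold. The whole is a cation with one charge, taken without a counterion. At the start the alkene is already lined up with the bond from Rh5 to H5. One arrangement of the ligands was computed.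

The forecaster saw the drawing, the kind of step and a note on the starting form, and no number. It took Rh5 for a cationic, electron-poor center, held by a rigid, strongly donating chelate, with H5 already beside the side-on alkene in nearly the arrangement the transfer needs. With the bulky branched substituent on C1, it sent the hydrogen to the unsubstituted end, C2, leaving C1 on the metal as a secondary alkyl. It reasoned that a hydride migrates readily, its spherical orbital bonding in many directions at once, and that the strong donor opposite it, or the other hydride, weakened the hold on H5 further, so the barrier had to be small, though strain at the secondary carbon and lost back-donation pushed it up a little. It judged the step downhill, as a carbon-hydrogen bond and a metal-carbon bond were gained for a metal-hydride bond and the alkene pi bond, yet only moderately, as the product kept an open site only partly repaid by an agostic contact from the new methyl group or by a nearby phenyl or carbonyl group. At the saddle point it pictured Rh5-H5 only moderately stretched, as the metal kept an agostic-like hold on the migrating hydrogen.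

Now the calculation. OrbMol v2 imitates ωB97M-V/def2-TZVPD, and a small network trained at this level on similar steps corrected its electronic energies. Start with the energies. Barriers count from the starting form, as gas-phase electronic energy. The path takes a climb of 2.5 kcal/mol to the saddle point. The path started from a single initial conformer. The forecast of 7.0 kcal/mol for the barrier proved 4.5 kcal/mol too high. Counted from the start, the final form is 2.8 kcal/mol lower. For the end minus the start the forecast stood at -8.0 kcal/mol, 5.2 kcal/mol too low. The step also has a return barrier of 5.3 kcal/mol. In one direction, forward or back, the barrier is near the error of the method. Electronic energies include no zero-point energy, while a hydrogen moves in this step.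

Then the lengths. At the start Rh5-H5 is 1.58 Å, at the transition state 1.61 Å, at the end 1.81 Å. The guess of 1.70 Å for Rh5-H5 in the transition state turned out 0.09 Å too long. Rh5-C2 moves from 2.27 Å through 2.24 Å at the saddle point to 2.30 Å. C2-H5 is 1.20 Å at the end. The saddle-point length of C2-H5 is left out, as the method fixes it less well. At the end H5 and C2 are held by Rh5 in an agostic contact, which the drawing does not show. At the start C1-C2 is 1.38 Å, at the saddle point 1.42 Å, at the end 1.49 Å. Rh5-C1 goes from 2.18 Å at the saddle point to 2.09 Å at the end. Rh5-P6 runs from 2.35 Å through 2.32 Å at the saddle to 2.24 Å. Rh5-P4 is 2.24 Å at the start, 2.29 Å in the transition state and 2.34 Å at the end.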